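I start with what is drawn. The first member reacts like this: `N#Cc1cccc([C:9]#[N+:5][O-:3])c1.CO[C:8]#[C:4]C>>CO[c:8]1[c:9](-c2cccc(C#N)c2)[n:5][o:3][c:4]1C`. C9 carries the aryl group and is bonded to N5, and N5 is bonded to O3. In the other partner, `C[C:4]#[C:8]OC`, C8 carries the methoxy group, C4 carries the methyl group, and a triple bond joins the two. C9-C8 forms and O3-C4 forms, so a five-membered ring closes. The second member reacts like this: `Clc1ccccc1[C:9]#[N+:5][O-:3].CO[C:8]#[C:4]C>>CO[c:8]1[c:9](-c2ccccc2Cl)[n:5][o:3][c:4]1C`. I compare the two drawings. The alkyne partner is the same, and the one change is the aryl group on C9. C9 is an atom on which a new bond forms, so the change sits directly on a reacting atom. In the 2-chlorophenyl member the chlorine sits ortho to C9. In the 3-cyanophenyl member the cyano group sits meta to C9.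

From the structures one would expect the methoxy oxygen to feed electrons into the triple bond. The forecaster reasoned that the partner holding C9 would then be the acceptor. It expected anything that makes C9 electron-poor to help the step in which C9 reaches C8. A meta cyano group should withdraw strongly and leave the aryl ring free to stay coplanar. An ortho chlorine should withdraw more weakly. The forecaster expected that chlorine to push the aryl ring out of the plane of the forming ring beside the methoxy group. The forecaster concluded that the 3-cyanophenyl member would have the lower barrier, and it guessed a size for the gap between the two.

Unless something else is named, an energy here is an electronic energy at ωB97M-V/def2-TZVP on geometries from B3LYP-D3(BJ)/def2-SVP in the gas phase and a barrier is counted from the separated molecules. On the order of the two members, the blind forecast that the 3-cyanophenyl member would have the lower barrier holds: the barrier in electronic energy above the separated molecules at ωB97M-V/def2-TZVP//B3LYP-D3(BJ)/def2-SVP in the gas phase for the 3-cyanophenyl member, 15.0 kcal/mol, is lower than that for the 2-chlorophenyl member, 16.2 kcal/mol. The blind forecast of 1.2 kcal/mol for the gap by which the 3-cyanophenyl member would lie below the other, both barriers taken in electronic energy above the separated molecules at ωB97M-V/def2-TZVP//B3LYP-D3(BJ)/def2-SVP in the gas phase, came out exactly right, which counts as a hit. Set side by side, the barrier in electronic energy above the separated molecules at ωB97M-V/def2-TZVP//B3LYP-D3(BJ)/def2-SVP in the gas phase of the 3-cyanophenyl member lies 1.2 kcal/mol below that of the 2-chlorophenyl member.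

Now I go to the transition states. The bond to ask about is C9-C8, on the atom that carries the changed group. Then comes O3-C4, at the other end of the forming ring. By bond order is meant the Wiberg bond order in the IAO basis, at B3LYP-D3(BJ)/def2-SVP. Bond by bond, the two members are about the same in the C9-C8 distance, the O3-C4 distance, the share of its change in bond order that C9-C8 has made and the share of its change in bond order that O3-C4 has made, all at the transition state. As for the position along the path, the transition state is early in both members.

Where does each step end? I go on to the products, `CO[c:8]1[c:9](-c2cccc(C#N)c2)[n:5][o:3][c:4]1C` and `CO[c:8]1[c:9](-c2ccccc2Cl)[n:5][o:3][c:4]1C`. Each holds the closed five-membered ring with its aryl group on C9. For these two, the reaction energy in electronic energy between the separate, relaxed molecules of the two sides at ωB97M-V/def2-TZVP//B3LYP-D3(BJ)/def2-SVP in the gas phase for the 3-cyanophenyl member, -90.8 kcal/mol, is lower than that for the 2-chlorophenyl member, -87.5 kcal/mol.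

One pair of barriers remains for me to check, taken on the geometries alone. The barrier in electronic energy above the separated molecules at B3LYP-D3(BJ)/def2-SVP in the gas phase for the 3-cyanophenyl member, 10.3 kcal/mol, is lower than that for the 2-chlorophenyl member, 12.0 kcal/mol.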